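Which groups sit on the reacting atoms in `C[C:4](C)=[C:5]=O.FC[C:2]#[CH:6]>>C[C:4]1(C)[C:5](=O)[CH:6]=[C:2]1CF`? The left side holds two molecules, the ketene `CC(C)=C=O` and the alkyne `C#CCF`. As drawn, from left to right, this step is a [2+2] cycloaddition of a ketene with an alkyne to a cyclobutenone.

What stands at the reacting end of the ketene? C4 carries two methyl groups and no hydrogen. C5 stands between C4 and the oxygen, with a double bond to each, and bears nothing else.

What stands at the reacting end of the alkyne? C2 and C6 are joined by the triple bond. C2 carries the fluoromethyl group, whose fluorine sits on the carbon next to C2. C6 is the terminal carbon and carries one hydrogen. The two ends of the triple bond therefore bear different groups.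

Which atom of one molecule meets which atom of the other? Two bonds form in this step: C4-C2 joins the carbon with the two methyl groups to the carbon with the fluoromethyl group, and C5-C6 joins the carbon with the oxygen to the carbon with the hydrogen. C4-C5 drops to a single bond. C6-C2, a triple bond in the alkyne, is a double bond in the product. No bond breaks as drawn.

What is new in the product `C[C:4]1(C)[C:5](=O)[CH:6]=[C:2]1CF`? It has a four-membered carbon ring. C4 now has four carbon neighbours, C5 is a ring carbonyl carbon, and the ring double bond carries the hydrogen on C6 and the fluoromethyl group on C2. The two methyl groups and the fluoromethyl group stand on neighbouring ring atoms.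

Counted from the separated molecules: electronic energies, gas phase, geometries from B3LYP-D3(BJ)/def2-SVP throughout.

This step's barrier reads 26.0 kcal/mol at B3LYP/def2-SVP and 20.2 kcal/mol at B3LYP-D3(BJ)/def2-SVP, a move by -5.8 kcal/mol.

That move has a median of -6.3 kcal/mol in its class (70 steps computed alike) and runs from -8.0 kcal/mol to -4.7 kcal/mol in eight of ten: this step lies inside that span.

What to allow for on a next step of this class computed alike: 1.7 kcal/mol around the barrier at B3LYP/def2-SVP with the class's median added, as in eight of ten or more of these steps.

For this step the sum is 19.7 kcal/mol and the barrier at B3LYP-D3(BJ)/def2-SVP 20.2 kcal/mol: 0.5 kcal/mol apart, within the allowance; taken as it is, the barrier at B3LYP/def2-SVP misses that at B3LYP-D3(BJ)/def2-SVP by 5.8 kcal/mol; this step is one of the 70 steps counted.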